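Which bonds change in the step `CCCCCCC1=C(C(=O)O)C[N@H+:7]([C@@:1](Oc2ccccc2)(OC(C)(C)C)[O-:9])C1.c1cc[nH:10][c:5](=[O:6])c1>>CCCCCCC1=C(C(=O)O)C[N:7]([C@@:1](Oc2ccccc2)(OC(C)(C)C)[OH:9])C1.c1cc[n:10][c:5]([OH:6])c1`, and how high is its barrier?

O9-H10 and H7-O6 form; N7-H7 and N10-H10 break. Two hydrogens change partners: H10 is bonded to N10 of the pyridone in the reactants and to O9 in the products, and H7 is bonded to N7 of the substrate in the reactants and to O6 in the products. The drawing shows a proton relay through 2-pyridone which converts a zwitterionic tetrahedral adduct into the neutral one.

The substrate holds a five-membered ring with one nitrogen, and this ring bears a hexyl chain and a carboxylic acid group. N7 is that ring nitrogen; in the reactant it carries H7 and a formal positive charge. C1 is bonded to N7, to O9, which has a formal negative charge, and to a phenoxy and a tert-butoxy group. In the pyridone, C5 is bonded to both N10 and O6, and O6-C5 becomes single in the product, where O6 bears the former H7.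

The two hydrogens on nitrogen give the reference lengths: N7-H7 at 1.04 Å in the path's first minimum and N10-H10 at 1.04 Å at the reactant end. The new bonds have O9-H10 at 0.99 Å at the product end and H7-O6 at 1.00 Å in the path's last minimum.

Which atom holds each hydrogen at the saddle point, and how far off is the other? H10 has an O9-H10 length of 1.14 Å at the saddle and N10-H10 at 1.37 Å at the saddle. H7 has N7-H7 of length 1.13 Å at the transition state and H7-O6 at 1.41 Å at the saddle.

Next come the bond orders: GFN2-xTB yielded the Wiberg bond orders. Around H10 the values are O9-H10 with a bond order of 0.52 in the transition state and N10-H10 with a bond order of 0.34. Around H7 they are N7-H7 with a bond order of 0.65 and H7-O6 with a bond order of 0.25. What of the carbon-oxygen bonds beside these hydrogens? The computation finds C1-O9 with a bond order of 1.12 and O6-C5 with a bond order of 1.36.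

How high is the step? Both geometries and energies rest on OrbMol v2, a neural network potential. For the energies, gas-phase electronic energy is meant, measured from the starting minimum, except where stated; at the reactant end the molecules form a single complex. The computation shows a barrier of 6.4 kcal/mol. And the products? The step closes with a reaction energy that comes to -1.5 kcal/mol between the two end minima, the products staying together as one complex. The barrier comes from a single starting conformer. The potential approximates ωB97M-V/def2-TZVPD. To agree with DFT on like steps, the energy of the saddle point was lowered by three tenths of a kcal/mol.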